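`C[CH:5]=[O:8].CC(N)[C:6]1=N[CH2:1]1`

Student: If a paper quotes one barrier for this ring expansion, how high is that barrier at the other levels?

Tutor: Start with the bonds. C5-C1 forms and C6-O8 forms, while C1-C6 breaks. C5-O8, drawn double in the aldehyde, drops to a single bond. The two molecules are the aldehyde `C[CH:5]=[O:8]` and the small ring `CC(N)[C:6]1=N[CH2:1]1`. In that ring C1 is a methylene carbon and C6 carries the double bond to nitrogen as well as the side chain with the amino group. The aldehyde's C5 and O8 enter between C1 and C6, so the three-membered ring becomes the five-membered ring of `CC(N)[C:6]1=N[CH2:1][CH:5](C)[O:8]1`. At the saddle point the reacting atoms C1, C5, O8 and C6 form a ring of four atoms.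

All structures, the saddle point and the minima on both sides of it, were optimised at B3LYP-D3(BJ)/def2-SVP in the gas phase. Every other level is a single point on those same geometries. Two things are then open. How high is the barrier at each level? And which way, and by how much, does each of the other levels shift it against the geometry's own level?

A convention comes before any energy: unless something else is named, an energy here is an electronic energy at B3LYP-D3(BJ)/def2-SVP in the gas phase, and a barrier is counted from the separated molecules. For the barriers themselves, the calculation finds that on the geometries optimised at B3LYP-D3(BJ)/def2-SVP, the saddle point's and those of the minima on both sides, the barrier in electronic energy above the separated molecules in the gas phase comes to 46.4 kcal/mol at B3LYP-D3(BJ)/def2-SVP, 48.6 kcal/mol at M06-2X/def2-TZVP and 47.6 kcal/mol at ωB97M-V/def2-TZVP.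

Now the shifts, with the levels taken in the same order. Set against B3LYP-D3(BJ)/def2-SVP, M06-2X/def2-TZVP//B3LYP-D3(BJ)/def2-SVP raises the barrier, counted from the separated molecules, by 2.3 kcal/mol, both in electronic energy in the gas phase. Set against B3LYP-D3(BJ)/def2-SVP, ωB97M-V/def2-TZVP//B3LYP-D3(BJ)/def2-SVP raises the barrier, counted from the separated molecules, by 1.2 kcal/mol, both in electronic energy in the gas phase.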